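Read the left side of the drawing for its groups: `COC(=O)[C:9]1=[CH:4][C@@H:5]2[C@@H](C=O)[C@H](C)[C@H:7]1[O:6][C:3]2=O>>COC(=O)[C:9]1=[CH:7][C@@H](C)[C@H](C=O)[CH:5]=[CH:4]1.O=[C:3]=[O:6]`. C9 carries the ester group and is double-bonded to C4. C5 carries the lactone carbonyl carbon C3 and is bonded to the carbon with the formyl group. C7 carries the ring oxygen O6 and is bonded to the carbon with the methyl group. As drawn, from left to right, this step is a retro-Diels-Alder loss of carbon dioxide from the bicyclic adduct of a 2-pyrone and an alkene. On the right stand carbon dioxide and a six-membered ring diene that keeps all three groups. The two bonds that break are C5-C3 and C7-O6. C5-C4 and C9-C7 rise to a double bond, C4-C9 drops to a single bond, and O6-C3 rises to a double bond in carbon dioxide.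

The forecaster reasoned that carbon dioxide would gain a great deal of stabilisation as it turns linear. It reasoned that conjugation of the forming diene with the ester group on C9 would ease the saddle point. The forecaster thought the methyl and formyl groups would be spectators. For the overall balance, two broken single bonds would stand against the new ring pi bond and the second pi bond of carbon dioxide. The forecaster judged that the extended conjugation of ester and diene would add to the gain. It concluded that the step would run clearly downhill.

What does the climb cost? Barriers are counted from the reactant at its lowest located minimum; unless something else is named they are given in electronic energy, in the gas phase, at ωB97M-V/def2-TZVP//B3LYP-D3(BJ)/def2-SVP. The calculation arrives at a 38.1 kcal/mol barrier in electronic energy above the reactant at its lowest located minimum at ωB97M-V/def2-TZVP//B3LYP-D3(BJ)/def2-SVP in the gas phase. Concerning that climb, the blind forecast of 28.0 kcal/mol for the barrier in electronic energy above the reactant at its lowest located minimum at ωB97M-V/def2-TZVP//B3LYP-D3(BJ)/def2-SVP in the gas phase lies 10.1 kcal/mol under the calculated value.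

Now the kind of energy. The first correction brings a 35.4 kcal/mol barrier in electronic energy with zero-point energy above the reactant at its lowest located minimum at ωB97M-V/def2-TZVP//B3LYP-D3(BJ)/def2-SVP in the gas phase. The enthalpy of activation is the enthalpy of the saddle point minus that of the reactant, each with its vibrational and thermal terms. Counted that way, the step shows a 35.8 kcal/mol barrier in enthalpy above the reactant at its lowest located minimum at ωB97M-V/def2-TZVP//B3LYP-D3(BJ)/def2-SVP in the gas phase. Free energy comes in four versions. The harmonic treatment gives a 35.0 kcal/mol barrier in free energy (harmonic, 1 atm) above the reactant at its lowest located minimum at ωB97M-V/def2-TZVP//B3LYP-D3(BJ)/def2-SVP in the gas phase. Changing the standard state gives a 35.0 kcal/mol barrier in free energy (harmonic, 1 M) above the reactant at its lowest located minimum at ωB97M-V/def2-TZVP//B3LYP-D3(BJ)/def2-SVP in the gas phase. Low modes handled after Grimme give a 35.0 kcal/mol barrier in free energy (low modes after Grimme, 1 atm) above the reactant at its lowest located minimum at ωB97M-V/def2-TZVP//B3LYP-D3(BJ)/def2-SVP in the gas phase. With that treatment and the other standard state, the figure is a 35.0 kcal/mol barrier in free energy (low modes after Grimme, 1 M) above the reactant at its lowest located minimum at ωB97M-V/def2-TZVP//B3LYP-D3(BJ)/def2-SVP in the gas phase.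

Next, the same structures go through other methods. Keeping the structures of the saddle point and of the minima on both sides as B3LYP-D3(BJ)/def2-SVP gave them, the barrier in electronic energy above the reactant at its lowest located minimum in the gas phase is 31.8 kcal/mol at B3LYP-D3(BJ)/def2-SVP, 31.0 kcal/mol at B3LYP-D3(BJ)/6-31G(d), 35.9 kcal/mol at ωB97X-D/6-311+G(d,p) and 38.1 kcal/mol at ωB97M-V/def2-TZVP. Set against the starting method, going from B3LYP-D3(BJ)/def2-SVP to B3LYP-D3(BJ)/6-31G(d)//B3LYP-D3(BJ)/def2-SVP, in electronic energy in the gas phase, moves the barrier, counted from the reactant at its lowest located minimum, by 0.8 kcal/mol, which counts as about the same. Going from B3LYP-D3(BJ)/def2-SVP to ωB97X-D/6-311+G(d,p)//B3LYP-D3(BJ)/def2-SVP, in electronic energy in the gas phase, raises the barrier, counted from the reactant at its lowest located minimum, by 4.1 kcal/mol.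

Solvent comes last, through four continuum models. Going from the gas phase to a conductor-like polarizable continuum model of acetonitrile at B3LYP-D3(BJ)/def2-SVP, in electronic energy, moves the barrier, counted from the reactant at its lowest located minimum, by 0.4 kcal/mol, which counts as about the same. Next, going from the gas phase to the SMD (solvation model based on density) continuum model of acetonitrile at B3LYP-D3(BJ)/def2-SVP, in electronic energy, moves the barrier, counted from the reactant at its lowest located minimum, by 0.3 kcal/mol, which counts as about the same. Then the solvent changes, and going from the gas phase to a conductor-like polarizable continuum model of toluene at B3LYP-D3(BJ)/def2-SVP, in electronic energy, moves the barrier, counted from the reactant at its lowest located minimum, by 0.2 kcal/mol, which counts as about the same. Finally, going from the gas phase to the SMD (solvation model based on density) continuum model of toluene at B3LYP-D3(BJ)/def2-SVP, in electronic energy, moves the barrier, counted from the reactant at its lowest located minimum, by 0.2 kcal/mol, which counts as about the same.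

Where does the step lead? The path has a reaction energy in electronic energy between the minima at the two ends of the path at ωB97M-V/def2-TZVP//B3LYP-D3(BJ)/def2-SVP in the gas phase that comes to -5.9 kcal/mol. It also has a reaction energy in electronic energy between the minima at the two ends of the path at B3LYP-D3(BJ)/def2-SVP in the gas phase that comes to -8.5 kcal/mol. The step shows a reaction energy in electronic energy between the separate, relaxed molecules of the two sides at ωB97M-V/def2-TZVP//B3LYP-D3(BJ)/def2-SVP in the gas phase that comes to -2.1 kcal/mol. The blind forecast of -15.0 kcal/mol for the reaction energy in electronic energy between the separate, relaxed molecules of the two sides at ωB97M-V/def2-TZVP//B3LYP-D3(BJ)/def2-SVP in the gas phase lies 12.9 kcal/mol under the calculated value.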